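A forecaster looking at this case had the drawn structures, the list of bonds that change and the question put to it; it had no number from the calculation, neither a barrier nor a distance. The reaction as drawn is `n1c(SC)nc(-c2sccc2)c([C@](OCC(F)(F)F)([O-:1])[NH+:10]2CCCC2)c1NCc1ccccc1.[c:8]1(=[O:9])cccc[nH:2]1>>C1CC[N:10](C1)[C@]([OH:1])(OCC(F)(F)F)c1c(NCc2ccccc2)nc(nc1-c1cccs1)SC.c1[c:8]([n:2]ccc1)[OH:9]`. The substrate has one carbon bonded to O1, which bears a formal negative charge, to N10, which bears a formal positive charge and carries H10, to the oxygen of the trifluoroethoxy group and to the pyrimidine ring. The pyridone carries H2 on its ring nitrogen N2 and has O9 on C8. Between the two sides, O1-H2 and H10-O9 form, while N10-H10 and N2-H2 break.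

The change drawn is a proton relay through 2-pyridone that turns a zwitterionic tetrahedral adduct into the neutral form.

From these structures the forecaster reasoned that charge separated across one carbon would be very costly. It judged O1 a strongly basic site and N10 a strongly acidic one. The forecaster pictured the two molecules held in a cyclic arrangement that would need little reorganisation. It expected the barrier to reflect mostly the shallow well that would keep the separated charges from collapsing. The forecaster thought the transfer of H2 to O1 the most strongly driven motion. It expected H2 to lie between N2 and O1, somewhat nearer the nitrogen. The forecaster pictured N2-H2 stretched beyond a normal length and O1-H2 as a long forming bond. It reasoned that H2 would be partly shared at the transition state, with the transfer incomplete.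

OrbMol v2 (a neural network potential) produced the energies and geometries. The scale is gas-phase electronic energy, from the starting minimum, where nothing else is named; at the reactant end the molecules form a single complex.

The first thing to ask is how high the saddle point stands. The calculation yields a 6.0 kcal/mol barrier, and the blind guess of 2.5 kcal/mol for the barrier lies 3.5 kcal/mol under the calculated value. The step as a whole carries a -0.7 kcal/mol reaction energy from start to end of the path, with the products together as one complex. The path started from a single starting conformer.

Next come the distances. Two protons are in play, H2 and H10, and each has a distance to its old partner and to its new one. In the reactants each proton lies on a nitrogen, with an N2-H2 separation of 1.04 Å at the reactant end of the path and an N10-H10 distance of 1.04 Å at the reactant end. The products have both on oxygen, with O1-H2 measuring 1.00 Å at the product end and an H10-O9 distance of 1.00 Å in the path's last minimum. For H10, the transition state has N10-H10 at 1.09 Å at the saddle point and an H10-O9 distance of 1.52 Å at the saddle.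

The Wiberg bond orders are those of GFN2-xTB. In those terms the saddle point shows N10-H10 with a bond order of 0.71 in the transition state and H10-O9 with a bond order of 0.18. Around H2 the same structure shows N2-H2 with a bond order of 0.37 and O1-H2 with a bond order of 0.50. At C8 it shows O9-C8 with a bond order of 1.39.

The lengths around H2 remain. On the nitrogen side, the saddle point has an N2-H2 separation of 1.35 Å at the saddle, and the forecast of 1.18 Å for N2-H2 is 0.17 Å shorter than the calculated value. The oxygen side has O1-H2 of length 1.15 Å in the transition structure. The guess of 1.35 Å for O1-H2 is 0.20 Å longer than the calculated value. The potential mimics ωB97M-V/def2-TZVPD. A fit to DFT on like steps lowered the energy of the saddle point by three tenths of a kcal/mol.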